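Which groups sit on or next to the reacting atoms can be read off the structures as drawn: `[H]/[N:3]=[CH:6]/[C:7](C)=[C:8]=[NH:9].C=[CH2:5]>>[H]/[N:9]=[C:8](/[C:7](C)=[CH:6]\[NH2:3])[CH:5]=C`. This step is classed by the bonds that change in it: a carbon-carbon bond forms, a hydrogen-nitrogen bond forms, a carbon-hydrogen bond breaks, a carbon-carbon single bond becomes a double bond, a carbon-carbon double bond becomes a single bond and a carbon-nitrogen double bond becomes a single bond; the other members are steps that start from two molecules, taken from a public data set and computed anew, that share this pattern. Of a structure only the changing bonds, and which of them have an atom in common, decide on membership; 9 non-hydrogen atoms is the largest member's size.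

What are the two molecules? One is an open chain of five atoms, N3, C6, C7, C8 and N9, with a methyl group as its only branch. The other is ethene, where C5 is one of the two carbons and H5 is one of the hydrogens on C5.

What sits at the reacting atoms? N3 carries one hydrogen and is doubly bonded to C6, which also carries one hydrogen. C7 bears the methyl group, with a single bond to C6 and a double bond to C8. C8 carries no hydrogen and is doubly bonded to N9, which bears one hydrogen.

Which bonds change? C8-C5 forms, C5-H5 breaks and N3-H5 forms. N3-C6 drops to a single bond, C7-C6 rises to a double bond, and C8-C7 drops to a single bond. At the saddle point, C8, C5, H5, N3, C6 and C7 form a ring of six atoms, and N9 lies outside it.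

What is new in the product? C8 now bears a vinyl group, and N3 is an amino group that holds the former H5.

One level throughout, B3LYP-D3(BJ)/def2-SVP, gas phase, geometries and harmonic frequencies included; in this class two molecules meet at the saddle point; each barrier is taken from the separated molecules. No vibration is ever at rest; what all of them keep at absolute zero is the zero-point energy, and its change enters the barrier. A correction of -0.9 kcal/mol leads from this step's barrier of 28.6 kcal/mol in electronic energy to 27.7 kcal/mol with zero-point energy. In the 48 steps counted for this class the median correction is -1.2 kcal/mol, four in five from -2.0 kcal/mol to -0.3 kcal/mol; this step's correction lies inside that range. To estimate a further step of this class, take 1.2 kcal/mol off its electronic barrier and expect to be within 0.9 kcal/mol, as for at least four in five counted steps. Here: 27.4 kcal/mol with the median correction, 27.7 kcal/mol by the calculation: 0.3 kcal/mol apart, inside the margin. B3LYP-D3(BJ)/def2-SVP puts this step's electronic barrier too low: on the same geometries ωB97M-V/def2-TZVP gives 38.6 kcal/mol.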